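How high is the barrier in `O=[N+]([O-])c1ccc([N:9]=[N+:3]=[N-:7])cc1.C[C:1]#[CH:2]>>C[c:1]1[n:7][n:3][n:9](-c2ccc([N+](=O)[O-])cc2)[cH:2]1`, and what does its transition state look like?

The forecaster thought that the three nitrogens of the chain and the two carbons of the triple bond would have to close one ring. Keep that picture in mind and read the drawing with me. N9 carries the aryl ring with its nitro group, N3 stands in the middle of the chain, and N7 is its free end. C1 carries the methyl group, and C2 carries the hydrogen. Two bonds form, N9-C2 and N7-C1. In the product the ring runs C1, N7, N3, N9, C2 and closes on C1, with the methyl group still on C1 and the aryl ring still on N9.

The step drawn here, read from left to right, is a 1,3-dipolar cycloaddition of an azide to an alkyne. Partner A is `[N-:7]=[N+:3]=[N:9]c1ccc([N+](=O)[O-])cc1`, which bears N3, N7 and N9, and partner B is `[CH:2]#[C:1]C`, which bears C1 and C2.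

Now follow the forecaster's reasoning on the barrier. The forecaster reasoned that the nitro group would pull electron density out of the azide. It argued that the methyl group would slightly raise the filled orbitals of the triple bond. It thought that the main interaction would be donation from the alkyne to the azide. The forecaster reasoned that the barrier would have to pay for bending the linear azide and for taking triple-bond character out of the alkyne. It assumed that the gas phase would offer no electrostatic help. The forecaster concluded that one figure could be named for the barrier above the complex.

The lengths came from a separate argument. The forecaster reasoned that N7 would be the more exposed end of the azide, and mistook it for the more nucleophilic end, which in an azide is the substituted nitrogen. It expected N7-C1 to be the shorter partial bond despite the methyl group on C1. The forecaster thought that conjugation with the aryl ring would hold N9 back. N9-C2 should therefore be the longer partial bond, and the forecaster guessed a length for each. It expected a central transition state on the path.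

Now we can open the calculation, which locates a saddle point with a single imaginary frequency of 377i cm-1. Take the new bond at the aryl-bearing nitrogen: the optimised structure has N9-C2 at 2.24 Å at the transition state. The forecast of 2.30 Å for N9-C2 turned out 0.06 Å too long, which counts as a hit. At the free end of the chain the same structure has N7-C1 at 2.12 Å. The forecast of 2.15 Å for N7-C1 turned out 0.03 Å too long, which counts as a hit. For scale, the finished ring has N9-C2 at 1.37 Å at the product end of the path and N7-C1 at 1.37 Å.

Next, how far have these bonds come? Charges are IAO charges and bond orders are Wiberg bond orders in the IAO basis, at B3LYP-D3(BJ)/def2-SVP. The saddle point carries a bond order of 0.26 for N9-C2 at the transition state and a bond order of 0.32 for N7-C1. N9-C2 has made 21% of its change in bond order, and N7-C1 has made 24% of its change in bond order. On average the two forming bonds stand at 23% of their change in bond order. As for where the saddle point lies on the path, the blind forecast that the transition state would be central does not hold: this is an early transition state. Along the path the bonds change in one stage.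

The energies come last, and they need their convention spelled out. Unless something else is named, an energy here is an electronic energy at ωB97M-V/def2-TZVP on geometries from B3LYP-D3(BJ)/def2-SVP in the gas phase and a barrier is counted from the complex of the two partners. Across the whole step the calculation gives a reaction energy of -66.3 kcal/mol at ωB97M-V/def2-TZVP//B3LYP-D3(BJ)/def2-SVP in the gas phase, in electronic energy, between the minima at the two ends of the path. For the height you asked about, the computed answer is a barrier of 24.1 kcal/mol at ωB97M-V/def2-TZVP//B3LYP-D3(BJ)/def2-SVP in the gas phase, in electronic energy, above the complex of the two partners. The blind forecast of 25.0 kcal/mol for the barrier in electronic energy above the complex of the two partners at ωB97M-V/def2-TZVP//B3LYP-D3(BJ)/def2-SVP in the gas phase turned out 0.9 kcal/mol too high, which counts as a hit.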